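In `O=[C:3]=[CH2:8].N#C[C:2]#[CH:9]>>N#C[C:2]1=[CH:9][CH2:8][C:3]1=O`, which bonds have to be made and broken, and how large is the barrier?

The bonds to be made are C8-C9 and C3-C2, and the bonds that give up order are C8-C3 and C2-C9. As drawn, from left to right, this step is a [2+2] cycloaddition of a ketene with an alkyne to a cyclobutenone.

Take the two molecules in turn. The ketene is a chain of three heavy atoms: an oxygen doubly bonded to C3, and C3 doubly bonded to C8. C3 carries no hydrogen, and C8 is a methylene end with two hydrogens. The alkyne is a chain as well. C9 stands at one end with its one hydrogen and is triple-bonded to C2, and C2 bears the cyano group, whose carbon-nitrogen triple bond closes the other end of the molecule.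

Now the pairing. C8, the methylene end of the ketene, joins C9, the hydrogen-bearing end of the alkyne, and C8-C9 is a new bond. C3, the middle carbon of the ketene, joins C2, the carbon with the cyano group, and C3-C2 is a new bond. Each molecule offers two neighbouring carbons to the other. C8-C3 drops to a single bond. The triple bond C2-C9 becomes a double bond. Nothing in the drawing breaks outright: every atom stays attached to the neighbours it had. The carbon-oxygen double bond at C3 and the cyano group stand as drawn on both sides of the arrow, and all three hydrogens stay on their carbons.

The product holds a new four-membered ring. In it, C3 is a ketone carbon, C8 a methylene, C9 an alkene carbon with its hydrogen, and C2 the other end of that double bond, with the cyano group.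

Counted from the separated molecules; in this class two molecules meet at the saddle point; all at B3LYP-D3(BJ)/def2-SVP, geometries and harmonic frequencies too, as ideal gases at 298.15 K and 1 atm each. From electronic to Gibbs free energy a barrier adds three changes: zero-point energy, thermal enthalpy, and entropy times minus the temperature. 30.6 kcal/mol in electronic energy, 41.3 kcal/mol in free energy: a correction of +10.7 kcal/mol. The entropy term alone comes to +10.2 kcal/mol: at the saddle point two molecules move as one unit, and free motion has turned into vibration. In the 70 reactions counted for this class the median correction is +11.9 kcal/mol, four in five from +10.2 kcal/mol to +13.6 kcal/mol; here it lies inside that range. Adding 11.9 kcal/mol to the electronic barrier of each of these reactions gave the one in free energy to within 1.7 kcal/mol in at least four cases in five: the margin to keep. 30.6 kcal/mol plus 11.9 kcal/mol makes 42.5 kcal/mol; computed: 41.3 kcal/mol; the gap, 1.2 kcal/mol, lies inside the margin.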